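`[CH:1]#[N+:9][NH-:6].CC(=O)OC[C:3]1=[CH:8]CCC1`

Hydrogen is the one substituent on C1 and on N6 of `[CH:1]#[N+:9][NH-:6]`, while in `CC(=O)OC[C:3]1=[CH:8]CCC1` the ring carbon C3 bears an acetoxymethyl group and its neighbour C8 bears one hydrogen. The reaction as drawn is `[CH:1]#[N+:9][NH-:6].CC(=O)OC[C:3]1=[CH:8]CCC1>>CC(=O)OC[C@@:3]12CCC[C@@H:8]1[NH:6][N:9]=[CH:1]2`. As drawn, from left to right, this step is a 1,3-dipolar cycloaddition of a nitrile imine to an alkene. The nitrile imine is a chain of three heavy atoms: C1 is triple-bonded to N9, which carries a formal positive charge, and N6 carries a formal negative charge. The alkene is a cyclopentene, with C3-C8 as the double bond of its five-membered carbocycle. Two bonds form, C1-C3 and N6-C8. C1-C3 joins the carbon of the nitrile imine to the alkene carbon with the acetoxymethyl group, and N6-C8 joins the negatively charged nitrogen to the alkene carbon with the hydrogen. C3-C8 drops to a single bond. C1-N9 is drawn double in the product, where N9 and N6 carry no formal charge. The product holds a new five-membered ring of C1, C3, C8, N6 and N9, fused to the carbocycle along C3-C8. In it, C3 has four carbon neighbours. Barriers are told in electronic energy, at B3LYP-D3(BJ)/def2-SVP; each barrier stands above the separated molecules; a solvent model enters by single points alone, on the geometries optimised in the gas phase. This step's barrier is 3.1 kcal/mol in the gas phase and 5.8 kcal/mol in a conductor-like polarizable continuum model of acetonitrile: a change of +2.7 kcal/mol. With 217 steps of this class counted, this change of medium moves the barrier by +2.2 kcal/mol in the median; +1.4 kcal/mol to +3.0 kcal/mol covers eight of ten steps; this step, itself counted, lies within that span. Should a further step of the class come up, its barrier in the gas phase plus 2.2 kcal/mol stands for the one in the conductor-like model of acetonitrile; the margin on that is 0.8 kcal/mol, the farthest that the span runs from its median; what the margin covers is the shift's spread among the counted steps, not a model's error. Carried out on this step, the rule gives 3.1 kcal/mol plus 2.2 kcal/mol, that is 5.3 kcal/mol, beside 5.8 kcal/mol computed in the conductor-like model of acetonitrile, a distance of 0.5 kcal/mol, inside the margin; the barrier in the gas phase, left as it is, lies 2.7 kcal/mol from the value computed in the conductor-like model of acetonitrile.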